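Let us put one pair of molecules on the board and ask how many ways it can go: the diene `CC[C:6]1=[CH:2][CH:1]=[CH:7]C1` and `C[N:8]=[O:5]`. The ends of the diene are C6, which carries the ethyl group, and C7, which bears no ethyl group; between them sit C2 and C1. The other molecule offers N8 and O5 to those two ends, and there are two ways to pair them. In the orientation called meta, C7-N8 and C6-O5 form, as in `CC[C:6]1=[CH:2][CH:1]=[CH:7]C1.C[N:8]=[O:5]>>CC[C@@:6]12C[C@@H:7]([CH:1]=[CH:2]1)[N:8](C)[O:5]2`. In the orientation called ortho, C6-N8 and C7-O5 form, as in `CC[C:6]1=[CH:2][CH:1]=[CH:7]C1.C[N:8]=[O:5]>>CC[C@@:6]12C[C@@H:7]([CH:1]=[CH:2]1)[O:5][N:8]2C`. The meta product is drawn `CC[C@]12C=C[C@H](C1)N(C)O2`, the ortho product `CC[C@]12C=C[C@H](C1)ON2C`. Each orientation then goes by two names, endo and exo, with the same bonds and the same drawn product. That leaves us four paths to follow: endo meta, endo ortho, exo ortho and exo meta.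

In every case C1-C2 rises to a double bond, C7-C1 and C2-C6 drop to a single bond, and N8-O5 drops to a single bond. At each transition state the reacting atoms form a ring of six atoms: C6, C2, C1, C7, N8 and O5.

What is open? How far has each new bond come at its transition state? How high is each barrier from the common zero? Which of the names, meta or ortho, endo or exo, separates the paths, and by how much?

We are going to talk about progress along bonds, and for that the bond orders are of Wiberg's kind, in the IAO basis, at B3LYP-D3(BJ)/def2-SVP.

Take the endo meta path and read off its two new bonds: the optimised structure has C7-N8 at 1.87 Å and C6-O5 at 2.44 Å at the transition state of the endo meta path. In terms of progress, C7-N8 has covered 52% of the way to its product bond order, and C6-O5 has covered 17% of the way to its product bond order.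

Now we swap the pairing at the diene ends and stay with the name endo. The endo ortho path shows C6-N8 at 1.86 Å and C7-O5 at 2.50 Å at the transition state of the endo ortho path. Here C6-N8 has covered 53% of the way to its product bond order, while C7-O5 has covered 17% of the way to its product bond order.

The ortho pairing also goes by the name exo. For the exo ortho path we find C6-N8 at 1.83 Å and C7-O5 at 2.28 Å at the transition state of the exo ortho path. Along those bonds, C6-N8 has covered 59% of the way to its product bond order, and C7-O5 has covered 33% of the way to its product bond order.

That leaves the exo meta path, with C7-N8 at 1.88 Å and C6-O5 at 2.27 Å at the transition state of the exo meta path. On this path C7-N8 has covered 55% of the way to its product bond order, and C6-O5 has covered 31% of the way to its product bond order.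

We need heights now, and one convention for all of them: energies are given in electronic energy at ωB97M-V/def2-TZVP//B3LYP-D3(BJ)/def2-SVP in the gas phase, unless something else is named, and a barrier is counted from the separated molecules. Set side by side in the calculation, the four paths stand in rising order of the barrier in electronic energy above the separated molecules at ωB97M-V/def2-TZVP//B3LYP-D3(BJ)/def2-SVP in the gas phase: the endo meta path, 11.0 kcal/mol, and the endo ortho path, 11.1 kcal/mol, about the same; the exo meta path, 19.5 kcal/mol; the exo ortho path, 21.7 kcal/mol.

What of the two endo paths? The barrier in electronic energy above the separated molecules at ωB97M-V/def2-TZVP//B3LYP-D3(BJ)/def2-SVP in the gas phase of the endo meta path and that of the endo ortho path lie 0.1 kcal/mol apart, which counts as about the same. On these numbers, the endo meta path and the endo ortho path lie too close to name a winner.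

And the exo paths, each held against endo meta? The barrier in electronic energy above the separated molecules at ωB97M-V/def2-TZVP//B3LYP-D3(BJ)/def2-SVP in the gas phase of the endo meta path lies 8.5 kcal/mol below that of the exo meta path. The barrier in electronic energy above the separated molecules at ωB97M-V/def2-TZVP//B3LYP-D3(BJ)/def2-SVP in the gas phase of the endo meta path lies 10.7 kcal/mol below that of the exo ortho path. For the series as a whole we note a range of 10.7 kcal/mol between the lowest and the highest value of the barrier in electronic energy above the separated molecules at ωB97M-V/def2-TZVP//B3LYP-D3(BJ)/def2-SVP in the gas phase in the series.

Now the reaction energies. The calculation lines them up in rising order of the reaction energy in electronic energy between the separate, relaxed molecules of the two sides at ωB97M-V/def2-TZVP//B3LYP-D3(BJ)/def2-SVP in the gas phase: the endo meta path, -20.9 kcal/mol, and the exo meta path, -20.9 kcal/mol, about the same; the endo ortho path, -19.7 kcal/mol, and the exo ortho path, -19.7 kcal/mol, about the same. Does the reaction energy go along with the barrier here?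

Among the four paths, in two of the three pairs that differ in both, the lower barrier in electronic energy above the separated molecules at ωB97M-V/def2-TZVP//B3LYP-D3(BJ)/def2-SVP in the gas phase goes with the lower reaction energy between the separate, relaxed molecules of the two sides, in the other one with the higher: the two do not go one way together; in two further pairs the barrier differs though the reaction energy does not.

We go back to the transition states.

At each one, which of the two new bonds has come further? C7-N8 is further along than C6-O5 at the transition state of the endo meta path, and at the transition state of the endo ortho path, C6-N8 is further along than C7-O5. C6-N8 is further along than C7-O5 at the transition state of the exo ortho path, and at the transition state of the exo meta path, C6-O5 is less advanced than C7-N8.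

Where on the way does each transition state stand? The transition state of the endo meta path is early, and the transition state of the endo ortho path is early. The transition state of the exo ortho path is central, and the transition state of the exo meta path is central.

How do the heights read at the level of the geometries? For the meta pairing under the name endo we write a barrier of 2.3 kcal/mol in electronic energy above the separated molecules at B3LYP-D3(BJ)/def2-SVP in the gas phase on the endo meta path. Beside it stands a barrier of 2.2 kcal/mol in electronic energy above the separated molecules at B3LYP-D3(BJ)/def2-SVP in the gas phase on the endo ortho path. For the name exo we note a barrier of 13.1 kcal/mol in electronic energy above the separated molecules at B3LYP-D3(BJ)/def2-SVP in the gas phase on the exo ortho path. We add a barrier of 11.3 kcal/mol in electronic energy above the separated molecules at B3LYP-D3(BJ)/def2-SVP in the gas phase on the exo meta path.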